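`O=[S:8]1(=O)[CH2:7][CH:4]=[C:6](c2ccco2)[CH2:2]1`

Two oxygens sit on S8, and the methylene carbons C2 and C7 stand on either side of it. C7 is joined to C4, which carries one hydrogen. C4 is double-bonded to C6, and C6 carries a furyl group and is joined to C2. The ring of `O=[S:8]1(=O)[CH2:7][CH:4]=[C:6](c2ccco2)[CH2:2]1` holds five atoms.

Which bonds change? C2-S8 and C7-S8 break, and sulfur leaves with its two oxygens as `O=S=O`. C7-C4 rises to a double bond, C6-C2 rises to a double bond, and C4-C6 drops to a single bond. The carbon skeleton remains as the diene `[CH2:7]=[CH:4][C:6](=[CH2:2])c1ccco1`, with the furyl group on C6.

How high should the barrier be? The forecaster reasoned from the parent extrusion. It expected the furyl group on C6 to conjugate with the developing diene and to trim the barrier of that parent case slightly.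

How should the two ends of the path compare? The forecaster reasoned that two sigma bonds are traded for a pi bond and the strong bonds of sulfur dioxide. It thought that this exchange alone would leave the step mildly uphill. The conjugation of the furyl group should push it toward the downhill side, and the forecaster concluded that the step would still end slightly uphill.

The structures can take the question no further, and energies must speak. What follows is electronic energy at ωB97M-V/def2-TZVP on geometries from B3LYP-D3(BJ)/def2-SVP in the gas phase wherever nothing else is named, with each barrier counted from the minimum at the reactant end of the path. For the extrusion, the calculation gives a barrier in electronic energy above the minimum at the reactant end of the path at ωB97M-V/def2-TZVP//B3LYP-D3(BJ)/def2-SVP in the gas phase that comes to 34.3 kcal/mol. The blind forecast of 33.0 kcal/mol for the barrier in electronic energy above the minimum at the reactant end of the path at ωB97M-V/def2-TZVP//B3LYP-D3(BJ)/def2-SVP in the gas phase was 1.3 kcal/mol too low, which counts as a hit.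

What separates the two ends of the path? The computed step has a reaction energy of 17.5 kcal/mol in electronic energy between the minima at the two ends of the path at ωB97M-V/def2-TZVP//B3LYP-D3(BJ)/def2-SVP in the gas phase. The blind forecast of 4.0 kcal/mol for the reaction energy in electronic energy between the minima at the two ends of the path at ωB97M-V/def2-TZVP//B3LYP-D3(BJ)/def2-SVP in the gas phase was 13.5 kcal/mol too low.

Does the barrier depend on the method applied to these same structures? The barrier in electronic energy above the minimum at the reactant end of the path in the gas phase, always with the saddle point and the minima on both sides as optimised at B3LYP-D3(BJ)/def2-SVP, comes to 19.4 kcal/mol at B3LYP-D3(BJ)/def2-SVP, 24.6 kcal/mol at B3LYP-D3(BJ)/def2-TZVP, 30.1 kcal/mol at M06-2X/6-31G(d), 28.8 kcal/mol at ωB97X-D/def2-SVP and 34.3 kcal/mol at ωB97M-V/def2-TZVP.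

How large is each departure from the method that made the geometries? Set against B3LYP-D3(BJ)/def2-SVP, B3LYP-D3(BJ)/def2-TZVP//B3LYP-D3(BJ)/def2-SVP raises the barrier, counted from the minimum at the reactant end of the path, by 5.2 kcal/mol, both in electronic energy in the gas phase. Next, set against B3LYP-D3(BJ)/def2-SVP, M06-2X/6-31G(d)//B3LYP-D3(BJ)/def2-SVP raises the barrier, counted from the minimum at the reactant end of the path, by 10.7 kcal/mol, both in electronic energy in the gas phase. Finally, set against B3LYP-D3(BJ)/def2-SVP, ωB97X-D/def2-SVP//B3LYP-D3(BJ)/def2-SVP raises the barrier, counted from the minimum at the reactant end of the path, by 9.4 kcal/mol, both in electronic energy in the gas phase.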